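Start with the double bond of `CC(C)[C:1]1=[CH:4]CCC1`. C1 carries the isopropyl group and has no hydrogen on it. C4 carries one hydrogen. The alkene is part of a five-membered carbon ring, with three methylene groups closing the loop. The other partner, `[CH2:9]=[NH+:5][CH2-:7]`, is a chain of three atoms. N5 stands in the middle with one hydrogen and the formal positive charge, C9 is a methylene end joined to it by a double bond, and C7 is a methylene end with the formal negative charge. Neither end carries any group beyond its hydrogens.

The step as drawn is `[CH2:9]=[NH+:5][CH2-:7].CC(C)[C:1]1=[CH:4]CCC1>>CC(C)[C@@:1]12CCC[C@@H:4]1[CH2:7][NH:5][CH2:9]2`. The step drawn here, read from left to right, is a 1,3-dipolar cycloaddition of an azomethine ylide to an alkene. The ring that holds the reacting double bond sits under the dipole's middle atom, and the group on that ring's reacting carbon points away from that atom.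

Comparing the two sides, two bonds form, C9-C1 and C7-C4. C9 goes to C1, which bears the isopropyl group, and C7 goes to C4, which bears the hydrogen. C9-N5 drops to a single bond, and C1-C4 drops to a single bond. The new ring runs through C1, C4, C7, N5 and C9, and it shares the C1-C4 edge with the old carbon ring. C1 now has four carbon neighbours, one of them in the isopropyl group; C4 and N5 each keep their hydrogen, and the formal charges are gone.

The rest comes from the calculation. The setting, unless another is named: electronic energy, B3LYP-D3(BJ)/def2-SVP, the gas phase, with a barrier measured from the complex of the two partners. The bond orders are of Wiberg's kind, in the IAO basis.

Start with the atoms that have to join, C9 with C1 and C7 with C4. 24% into the stretch of the path in which the bonds change, the electronic energy at B3LYP-D3(BJ)/def2-SVP in the gas phase stands at 8.6 kcal/mol above the complex of the two partners; C9-C1 is 2.72 Å long (bond order 0.12), C7-C4 is 2.63 Å long (0.13).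

Where does the transition state lie on this stretch? The transition state is reached at 38% of the stretch of the path in which the bonds change. And how high is that pass? The calculation gives a 9.7 kcal/mol barrier at B3LYP-D3(BJ)/def2-SVP in the gas phase, in electronic energy, above the complex of the two partners. The climb also comes out as a 10.3 kcal/mol barrier at ωB97M-V/def2-TZVP//B3LYP-D3(BJ)/def2-SVP in the gas phase, in electronic energy, above the complex of the two partners.

How far have the bond changes come at that transition state? Judged by how far the bond changes have come at the transition state, 25% on average (under 40% early, over 60% late), the transition state is early; the per cent of the stretch says where it lies on the way, which is another measure. The path has a single stage.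

Now look again at C9 and C1, and at C7 and C4. 51% into the stretch of the path in which the bonds change, the electronic energy at B3LYP-D3(BJ)/def2-SVP in the gas phase stands at 7.5 kcal/mol above the complex of the two partners; C9-C1 is 2.39 Å long (bond order 0.39), C7-C4 is 2.27 Å long (0.44). The point at 51% of that stretch is not the path's end: its energy stands 62.5 kcal/mol above the minimum at the product end of the path. The step has a reaction energy of -55.0 kcal/mol at B3LYP-D3(BJ)/def2-SVP in the gas phase, in electronic energy, between the minima at the two ends of the path. For steps of this kind the more reliable ωB97M-V/def2-TZVP puts the reaction energy about 9 kcal/mol lower than B3LYP-D3(BJ)/def2-SVP does, which would make it about -64 kcal/mol for this step.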